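`N[c:9]1[n:4]o[c:8](O)[cH:2]1`

An amino group sits on C9, a hydroxyl group sits on C8, and C2, the carbon between them, carries the one ring hydrogen: `N[c:9]1[n:4]o[c:8](O)[cH:2]1>>N[C:9]1=[CH:2][C@:8]2(O)O[N:4]12`. What changes in this step is this: a carbon-nitrogen bond forms, an aromatic carbon-carbon bond becomes a double bond, an aromatic carbon-carbon bond becomes a single bond, an aromatic carbon-nitrogen bond becomes a single bond, an aromatic carbon-oxygen bond becomes a single bond and an aromatic nitrogen-oxygen bond becomes a single bond; the class of this step holds steps that start from one molecule, taken from two public data sets and computed anew, that share one pattern of such changes with it. The sorting looks at the changing bonds and at which of them share an atom, at nothing beyond in the molecule; the members hold up to 10 non-hydrogen atoms. The reactant is an isoxazole, a five-membered aromatic ring made up of C9, N4, the ring oxygen, C8 and C2. The ring oxygen stands between N4 and C8, so these two atoms are already linked through it, and C2 and C9 complete the other way round the ring. The one bond that is new in the drawing is C8-N4. C8-C2 drops to a single bond, C9-N4 drops to a single bond, and C9-C2 rises to a double bond. The product is an isomer of the reactant with two rings that share the C8-N4 bond: a three-membered ring of C8, N4 and the oxygen, and a four-membered ring of C8, N4, C9 and C2. C8 now bears four non-hydrogen neighbours, namely the hydroxyl oxygen, the ring oxygen, N4 and C2, and it is drawn as a stereocentre. N4 now bears three: C8, C9 and the ring oxygen. In this class one molecule passes through the saddle point; its barriers here are measured from the minimum at the reactant end of the path, at B3LYP-D3(BJ)/def2-SVP, gas phase, on that level's own geometries and harmonic frequencies. To the electronic barrier is added the change in zero-point energy, the energy that a molecule's vibrations keep even at absolute zero. The electronic barrier of this step, 76.9 kcal/mol, becomes 74.2 kcal/mol with zero-point energy: the correction amounts to -2.7 kcal/mol. -3.2 kcal/mol is the median correction over 32 of the class's steps, and -3.6 kcal/mol to -2.5 kcal/mol holds four in five of them; the step told here lies inside that range. A margin of 0.7 kcal/mol around the electronic barrier less 3.2 kcal/mol took in at least four in five of these steps: keep it for a further step. The rule's answer for this step is 73.7 kcal/mol, the calculated barrier 74.2 kcal/mol; they part by 0.5 kcal/mol: inside the margin.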